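`C[c:5]1[n:6][n:1](-c2ccc([N+](=O)[O-])cc2)[c:9](=O)[o:4]1`

C5-O4 and N1-C9 are the two bonds to break in `C[c:5]1[n:6][n:1](-c2ccc([N+](=O)[O-])cc2)[c:9](=O)[o:4]1>>C[C:5]#[N+:6][N-:1]c1ccc([N+](=O)[O-])cc1.O=[C:9]=[O:4]`. As drawn, from left to right, this step is a loss of carbon dioxide from a 1,3,4-oxadiazol-2(3H)-one to a nitrile imine.

The reactant is a single five-membered ring, and walking round it gives C5, N6, N1, C9, O4 and back to C5. C5 carries a methyl group and sits between N6 and O4. N1 carries the aryl group, a benzene ring with a nitro group para to the point of attachment, and sits between N6 and C9. C9 is the ring's carbonyl carbon: it has its exocyclic oxygen and lies between N1 and O4. O4 is the ring oxygen, bonded to C5 and C9, and N6 has no substituent. Cutting C5-O4 and N1-C9 takes C9 out of the ring with two oxygens on it, O4 and the exocyclic one, and that unit leaves as carbon dioxide, a separate molecule. One molecule goes in and two come out. No bond has to be made between atoms that start apart. What stays behind is an open chain running from the methyl group through C5, N6 and N1 to the aryl group, with the nitrogen-nitrogen bond in place. In that chain, C5 bears the methyl group and a triple bond to N6, N6 is drawn with a formal positive charge, and N1 bears the aryl group and a formal negative charge. In carbon dioxide, C9 bears two double bonds, one of them to O4.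

Counted from the reactant at its lowest located minimum: electronic energies, gas phase, geometries from B3LYP-D3(BJ)/def2-SVP throughout. +5.8 kcal/mol: by so much this step's barrier moves from B3LYP-D3(BJ)/def2-SVP, 52.9 kcal/mol, to ωB97M-V/def2-TZVP, 58.7 kcal/mol. Its class, 54 steps computed alike, has a median of +5.6 kcal/mol for that change, with eight of ten from +5.1 kcal/mol to +6.7 kcal/mol: this step lies inside that span. A next step of this class computed alike: its barrier at B3LYP-D3(BJ)/def2-SVP plus the class's median, give or take 1.1 kcal/mol, is what to expect at ωB97M-V/def2-TZVP: it held in eight of ten or more of these steps. For this step the sum is 58.5 kcal/mol and the barrier at ωB97M-V/def2-TZVP 58.7 kcal/mol: 0.2 kcal/mol apart, within the allowance; taken as it is, the barrier at B3LYP-D3(BJ)/def2-SVP misses that at ωB97M-V/def2-TZVP by 5.8 kcal/mol; this step is one of the 54 steps counted.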